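`N[C:3](=O)/[C:7](N)=[C:5](/N)[C:4](N)=O`

Note to self, start with the groups: each of the four reacting carbons carries an amino group, and C3 and C4 are carbonyl carbons as well, which makes the two ends of the chain amides. The reaction as drawn: `N[C:3](=O)/[C:7](N)=[C:5](/N)[C:4](N)=O>>N[C:3](=O)[C:4](N)=O.N[C:7]#[C:5]N`. In this step a carbon-carbon bond forms, two carbon-carbon bonds break and a carbon-carbon double bond becomes a triple bond; the steps of its class, steps that start from one molecule, taken from a public data set and computed anew, all share this pattern of bonds between the same elements. The class takes in which changing bonds share an atom and leaves out all else in a structure; in size the members go up to 10 non-hydrogen atoms.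

The reactant is one open chain of four carbons, running C3, C7, C5, C4, with the carbon-carbon double bond between the two inner atoms, C7 and C5. Each amide carbon has its doubly bonded oxygen, and the stereo marks of the drawing put C3 and C4 on the same side of that double bond. C3 and C4 share no bond in the reactant. C4-C3 forms, joining the two chain ends directly. C4-C5 breaks and C3-C7 breaks, which detaches the inner pair from the amide carbons. C7-C5 rises to a triple bond. At the saddle point the reacting atoms C3, C7, C5 and C4 form a ring of four atoms. The products are two molecules. One is oxamide, `N[C:3](=O)[C:4](N)=O`, where the new C4-C3 bond links the two amide carbons and each of them carries its oxygen, its amino group and the other amide carbon. The other is diaminoacetylene, `N[C:7]#[C:5]N`, where the new triple bond joins C7 and C5 and each of these carries one amino group.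

One level throughout, B3LYP-D3(BJ)/def2-SVP, gas phase, geometries and harmonic frequencies included; in this class one molecule passes through the saddle point; each barrier is taken from the minimum at the reactant end of the path. No vibration is ever at rest; what all of them keep at absolute zero is the zero-point energy, and its change enters the barrier. A correction of -3.1 kcal/mol leads from this step's barrier of 97.6 kcal/mol in electronic energy to 94.5 kcal/mol with zero-point energy. Among 52 steps of this class the correction runs from -3.9 kcal/mol to -2.8 kcal/mol in four cases of five, with -3.4 kcal/mol as its median; the step told here lies inside that range. With 3.4 kcal/mol taken off, the electronic barrier met the barrier with zero-point energy within 0.6 kcal/mol in at least four of five counted steps; the same serves for a further step of the class. Tried on this step: 97.6 kcal/mol with 3.4 kcal/mol taken off comes to 94.2 kcal/mol; the calculation gives 94.5 kcal/mol: 0.3 kcal/mol off, inside the margin.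

How often such an estimate holds was counted on some computed cases of the class; for further cases it may hold less often.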